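`O=[C:8]([CH:9]=[N+:3]=[N-:6])[CH2:2]CC1CCC1>>[N:6]#[N:3].O=[C:8]=[CH:9][CH2:2]CC1CCC1`

`COC(=O)OC[CH2:2][C:8](=O)[CH:9]=[N+:3]=[N-:6]>>COC(=O)OC[CH2:2][CH:9]=[C:8]=O.[N:3]#[N:6]`

Taken from left to right as drawn, the one reaction is a Wolff rearrangement and so is the other.

The single change between the two structures is one group at the end of the chain: a four-membered carbon ring, attached through a ring carbon, in the cyclobutyl member, and a methoxycarbonyloxy group, attached through its oxygen, in the methoxycarbonyloxy member. On the left-hand side of each reaction stands one molecule, a ketone whose carbonyl carbon C8 is bonded to the methylene carbon C2 and to the diazo carbon C9. C9 carries a hydrogen and is bonded to N3, which is bonded to N6; the formal charge is positive on N3 and negative on N6. On the right-hand side stand two molecules: dinitrogen, made of N3 and N6, and a ketene, in which C9 is bonded to C2 and to C8, and C8 to the oxygen. The new bond is C2-C9; C2-C8 and C9-N3 are lost. C8-C9 rises to a double bond, and N3-N6, double on the left-hand side, is triple on the right-hand side. On both sides the changed group stands on the unlabelled methylene carbon bonded to C2: it is on no atom whose bonds change and next to none, and one carbon lies between it and C2.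

Neither kind of energy has structures of its own: structures and harmonic frequencies are those of B3LYP-D3(BJ)/def2-SVP; only the kind of energy changes; level and medium stay B3LYP-D3(BJ)/def2-SVP and the gas phase; either member's reaction energy is a difference between the separate, relaxed molecules of the two sides: right-hand side less left-hand side; a difference of 1.0 kcal/mol or less is too close to call; above that, the lower reaction energy is the more negative or less positive one; each free energy is that of ideal gases at 1 atm and 298.15 K; where one molecule becomes two, vibration is traded for the free motion of a further molecule, and the entropy so gained puts the reaction energy in free energy below the electronic one.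

Taken in electronic energy, the reaction energy is -21.4 kcal/mol in the cyclobutyl member's case and -21.5 kcal/mol in the methoxycarbonyloxy member's: too close to call, the difference being 0.1 kcal/mol.

In free energy, -33.8 kcal/mol is computed as the reaction energy of the cyclobutyl member, -35.4 kcal/mol as that of the methoxycarbonyloxy member; the methoxycarbonyloxy member's reaction energy is the lower of the two, by 1.6 kcal/mol.

On paper, the methoxycarbonyloxy member's reaction forwards and the cyclobutyl member's backwards add up to an exchange, whose energy is the methoxycarbonyloxy member's reaction energy less the cyclobutyl member's.

The cyclobutyl member's reaction energy shifts by -12.4 kcal/mol between electronic energy and free energy; the methoxycarbonyloxy member's shifts by -13.9 kcal/mol; the difference reads -0.1 kcal/mol in electronic energy and -1.6 kcal/mol in free energy and so changes by 1.5 kcal/mol.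

In this class, where 135 pairs of 108 reactions are counted, one reaction energy shifts by 12.5 kcal/mol and a pair's difference by 0.4 kcal/mol (median sizes); in eight pairs out of ten the difference changes by 0.7 kcal/mol at most; a lower member is named in electronic energy in 63 pairs; in free energy that member stays lower in 48, gives way in none, and the call is too close in 15; this pair was itself counted.

Looking ahead to the next pair of this class, carry the difference in electronic energy over unchanged; eight times out of ten the difference in free energy lies within 0.7 kcal/mol of that; of the 63 ranked pairs the ranking survives in 48; the 0.4 kcal/mol of a difference compares with 12.5 kcal/mol for a reaction energy on its own: at least double; agreement between the two settings is counted; the accuracy of the harmonic treatment is a separate matter.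

For this pair the rule is off by 1.5 kcal/mol, a miss outside the 0.7 kcal/mol that covers eight pairs in ten; the call is too close in electronic energy; in free energy the lower reaction energy belongs to the methoxycarbonyloxy member.

How often such an estimate holds was counted on some computed cases of the class; for further cases it may hold less often.

The electronic reaction energies are better taken from ωB97M-V/def2-TZVP, which on the same geometries gives -32.3 kcal/mol for the cyclobutyl member and -33.8 kcal/mol for the methoxycarbonyloxy member. By those values the methoxycarbonyloxy member has the lower reaction energy.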